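Here is the step in front of me: `Oc1c(c(cc(c1)C(=O)O[C@H]1[C@@H:5]([O:9][C:8](C)=[O:7])[C@@H:2](O[C@H]([C@@H]1OC(c1cc(c(O)c(O)c1)O)=O)OC)CO)O)O>>c1(O)cc(C(=O)O[C@H]2[C@H](OC)O[C:2](CO)=[CH:5][C@@H]2OC(=O)c2cc(O)c(O)c(O)c2)cc(O)c1O.[OH:7][C:8](C)=[O:9]`.

The forecaster's first thought on seeing these structures was that the carbonyl oxygen O7 would reach across to H2 on C2. C5-O9 would break in the same concerted motion. The reaction is a loss of acetic acid from an acetate.

I pin down the drawing myself. The central ring has six atoms, one of them oxygen. C2 bears the hydroxymethyl group and C5 bears the acetate. O7-H2 forms. C5-O9 and C2-H2 break. C2-C5 turns into a double bond. C8-O7 turns into a single bond. O9-C8 rises to a double bond. Acetic acid leaves.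

I go back to the forecaster. The forecaster reasoned that H2 and O9 lay on the same face of the ring. It thought the ring would have to twist to bring them closer, at some cost in energy. The forecaster expected the carbon-oxygen bond to stretch well ahead of the hydrogen transfer. It pictured a transition state close to an ion pair with a partial positive charge on C5. That carbon being secondary should help. The ring oxygen and the neighbouring galloyl ester should work against that charge and offset the help. The forecaster reasoned that the enol ether product and the ring oxygen on C2 would give some help to the hydrogen transfer. H2 should sit roughly between C2 and O7. The forecaster concluded with one figure for the barrier and one length each for C5-O9 and C2-H2 at the saddle point.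

I go to the calculation. The origin of the coordinates and energies is a neural network potential, OrbMol v2. The potential aims to copy ωB97M-V/def2-TZVPD. A small network trained on related steps at the potential's target DFT level corrected the electronic energies. Values are gas-phase free energy (low modes treated after Grimme, 1 atm and 298 K), counted from the starting minimum.

How high is the climb? The calculation finds an activation barrier of 48.2 kcal/mol. The blind forecast of 47.0 kcal/mol for the barrier turned out 1.2 kcal/mol too low. For the whole step I note a 2.1 kcal/mol reaction energy, between the path's two minima, where the products lie together as one complex. One initial conformer lies behind the barrier.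

Now the bonds, one at a time. GFN2-xTB provided the bond orders, of Wiberg's kind. I begin with O7-H2. The saddle point shows O7-H2 measuring 1.27 Å at the saddle point and an O7-H2 bond order of 0.40. In the product I read an O7-H2 distance of 0.97 Å at the path's end.

I move to the acetate carbon. Around C8 the saddle point shows a C8-O7 bond order of 1.39 at the saddle point and an O9-C8 bond order of 1.48. Between the ring carbons I find a C2-C5 bond order of 1.34.

Now the breaking C5-O9 bond. Its saddle point has a C5-O9 bond order of 0.33. In the reactant I read a C5-O9 distance of 1.44 Å at the reactant end of the path. At the saddle point I read a C5-O9 distance of 2.00 Å at the saddle point. The forecast of 2.10 Å for C5-O9 proved 0.10 Å too long.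

That leaves C2-H2. Its saddle point has a C2-H2 bond order of 0.41. The reactant gives a C2-H2 length of 1.09 Å at the start of the path. The saddle point gives a C2-H2 length of 1.35 Å in the transition structure. The forecast of 1.30 Å for C2-H2 proved 0.05 Å too short. Thermal terms stem from the potential without the correction.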